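`CC(C)(C)CC[C@]1([C:8](c2cc3ccccc3[nH]2)=[O:2])CCNC1.[FeH2:5]<-1<-2(<-[C-]#[O+])<-[P:9](CC[NH:6]1CC[P:1]2(C)C)(C)C`

Hydrides H5a and H5b sit directly on iron Fe5 in this step: `CC(C)(C)CC[C@]1([C:8](c2cc3ccccc3[nH]2)=[O:2])CCNC1.[FeH2:5]<-1<-2(<-[C-]#[O+])<-[P:9](CC[NH:6]1CC[P:1]2(C)C)(C)C>>CC(C)(C)CC[C@]1([C@@H:8](c2cc3ccccc3[nH]2)[O-:2])CCNC1.[FeH+:5]<-1<-2(<-[C-]#[O+])<-[P:9](C)(C)CC[NH:6]1CC[P:1]2(C)C`. In the starting complex Fe5 carries carbon monoxide and an amine pincer with two dimethylphosphino arms. In the drawing an arrow marks a bond for which the ligand gives both electrons. The substrate is a ketone, in which C8 carries O2, an indole ring joined through the carbon next to its ring nitrogen, and a pyrrolidine ring carbon that also bears a chain ending in a tert-butyl group. By the drawing, C8-H5a forms, and Fe5-H5a breaks. What happens here is the shift of a hydride from a pincer complex of iron to a carbonyl group, as far as the ion pair. At the start the two molecules form one complex. A neural network potential named OrbMol v2 produced both geometries and energies. The complex was taken as a singlet throughout.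

The forecaster had the drawing, the kind of step, the method and a note on the starting form, and no number. The forecaster read the iron centre as electron-rich, with donating phosphino arms and a neutral amine around it and the hydrides opposite each other, each weakening the other's hold on the metal. It judged H5a strongly hydridic and easy to activate, with carbon monoxide unable to offset this and the small methyl groups on phosphorus leaving the hydride open to the substrate. It took H6 on N6 to reach O2, polarising the carbonyl, guiding C8 toward H5a in an outer-sphere approach, and tightening as charge built on O2, perhaps with help from the indole proton. Against that it set the substrate, where the quaternary ring carbon with its bulky chain hindered approach, while the electron-rich indole donated into the carbonyl and reduction gave up that conjugation, and it foresaw a moderate barrier instead of a nearly free transfer. Charge separation in the gas phase looked costly, though a tight contact pair with a vacant site at cationic iron, and a carbon-hydrogen bond replacing a weak iron-hydride bond, offset part of that cost, and the step was judged modestly uphill. It reasoned that an uphill step pointed to a somewhat late saddle, with Fe5-H5a stretched and C8-H5a still long.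

OrbMol v2 approximates ωB97M-V/def2-TZVPD, and a small network taught at that level on similar steps corrected its electronic energies. Electronic energies include no zero-point energy, while a hydrogen moves in this step. The scale is gas-phase electronic energy, from the first minimum. The computation returns a barrier of 7.1 kcal/mol. The barrier is counted from one conformer and arrangement of the partners, and a lower one is not ruled out. The forecast of 12.0 kcal/mol for the barrier was 4.9 kcal/mol too high. The step ends 3.9 kcal/mol above its start. For the end minus the start the forecast was 6.0 kcal/mol, 2.1 kcal/mol too high. The ion pair faces a barrier that comes to 3.2 kcal/mol for the way back. C8-H5a is 1.62 Å at the top of the barrier. The guess for C8-H5a at the saddle point, 1.50 Å, proved 0.12 Å too short. Fe5-H5a is 1.64 Å at the top of the barrier. The guess for Fe5-H5a in the transition state, 1.70 Å, turned out 0.06 Å too long. At the top of the barrier O2···H6 comes to 2.20 Å, and at the top of the barrier N6-H6 comes to 1.02 Å. At the top of the barrier O2-C8 comes to 1.25 Å. Fe5-H5b reads 1.54 Å at the top of the barrier. Fe5-P9 stands at 2.22 Å at the top of the barrier, and Fe5-P1 is 2.18 Å at the top of the barrier. At the end H6 is still on N6 and holds O2, and the two ions lie together as a pair. It is not drawn, but at the end H5a is still held by Fe5 as well. Bond lengths at the start and the end are left out, as too few were checked. The other steps of the cycle were left out.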